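Trust nothing yet but the drawing. At the reactant end of the path stand two separate molecules, and the step as drawn is `C/[N+:7]([O-:6])=[CH:2]/C1CC1.FC(F)(F)OC[C:3]#[CH:8]>>C[N:7]1[O:6][CH:8]=[C:3](COC(F)(F)F)[C@@H:2]1C1CC1`. The step drawn here, read from left to right, is a 1,3-dipolar cycloaddition of a nitrone to an alkyne.

Take the nitrone atom by atom. N7 bears a methyl group and a formal positive charge. O6, bonded to N7, bears a formal negative charge. C2 is doubly bonded to N7 and carries one hydrogen and a cyclopropyl ring. Now the alkyne: C3 and C8 are joined by a triple bond, C8 carries a hydrogen, and C3 carries a methylene group that leads through an oxygen to the trifluoromethyl group.

Then the drawn ring. It has five atoms: N7, O6, C8, C3 and C2. Two bonds form, C2-C3 and O6-C8. C2-N7 drops to a single bond. C3-C8, triple in the alkyne, is double in the ring. N7 and O6 stay bonded to each other, and their formal charges are gone. All of this is bookkeeping from the drawing, and any number has to come from the calculation.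

Unless the sentence names something else, read every energy as electronic energy at B3LYP-D3(BJ)/def2-SVP in the gas phase and every barrier as measured from the complex of the two partners. By bond order is meant the Wiberg bond order in the IAO basis, by charge the IAO charge.

What separates C2 from C3, and O6 from C8, near the reactant end of the stretch? The point at 1% of the stretch of the path in which the bonds change has an electronic energy at B3LYP-D3(BJ)/def2-SVP in the gas phase of 6.6 kcal/mol above the complex of the two partners, with 2.77 Å for C2-C3 (bond order 0.05), 2.42 Å for O6-C8 (0.09).

Where does the transition state lie? The transition state lies at 41% of the stretch of the path in which the bonds change.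

How high is it? The calculation gives a barrier of 15.0 kcal/mol at B3LYP-D3(BJ)/def2-SVP in the gas phase, in electronic energy, above the complex of the two partners. Beside that number comes a barrier of 17.2 kcal/mol at ωB97M-V/def2-TZVP//B3LYP-D3(BJ)/def2-SVP in the gas phase, in electronic energy, above the complex of the two partners.

How far have C2-C3 and O6-C8 come at that saddle point? At the transition state the two forming bonds stand, on average, at 31% of their change in bond order; under 40% counts as early and over 60% as late, so it is early; the per cent of the stretch measures something else, the place on the way.

Does one of these two bonds run ahead of the other along the path? Along the path O6-C8 and C2-C3 change together.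

A sceptic asks for that bond by bond: where does each reach its halfway mark? O6-C8 is half changed at 54% of the stretch of the path in which the bonds change, and C2-C3 is half changed at 56% of that stretch.

And what do C2-C3 and O6-C8 look like toward the product side of the stretch? The point at 97% of the stretch of the path in which the bonds change has an electronic energy at B3LYP-D3(BJ)/def2-SVP in the gas phase of 31.2 kcal/mol below the complex of the two partners, with 1.58 Å for C2-C3 (bond order 0.93), 1.40 Å for O6-C8 (1.03).

Note that the path goes on beyond the point at 97% of that stretch: the energy there is still 11.1 kcal/mol above the minimum at the product end of the path. Over the whole step the calculation finds a reaction energy of -42.3 kcal/mol at B3LYP-D3(BJ)/def2-SVP in the gas phase, in electronic energy, between the minima at the two ends of the path.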